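The two reactions as drawn are `c1cc([C@H:1]([CH:4]=[CH2:6])[S:7][C:3]#[N:9])ccn1>>c1cc(/[CH:1]=[CH:4]/[CH2:6][N:9]=[C:3]=[S:7])ccn1` for the 4-pyridyl member and `C1CCC([C@@H:1]([CH:4]=[CH2:6])[S:7][C:3]#[N:9])C1>>C1CCC(/[CH:1]=[CH:4]/[CH2:6][N:9]=[C:3]=[S:7])C1` for the cyclopentyl member. The pair shown is made of two reactions of a single class: from left to right as drawn, a [3,3]-sigmatropic rearrangement of an allylic cyanate or thiocyanate to an isocyanate or isothiocyanate each time.

The same labelled atoms carry the change in the 4-pyridyl member and in the cyclopentyl member: the three-carbon chain C1, C4, C6 and the thiocyanate unit S7, C3, N9. On the left-hand side of each reaction, C1 is a stereocentre bearing one hydrogen, S7 and the vinyl unit of C4 and C6; S7 is bonded to C3, and C3 is joined to N9 by a triple bond. On the right-hand side stands an isothiocyanate: the terminal methylene C6 carries N9, N9 is double-bonded to C3, and C3 is double-bonded to S7. The right-hand side has the new bond N9-C6, and S7-C1 is gone. C1-C4 rises to a double bond and C4-C6 drops to a single bond. C3-S7 rises to a double bond, and N9-C3 is triple on the left-hand side and double on the right-hand side. The group that differs is a 4-pyridyl ring in the 4-pyridyl member and a cyclopentyl ring in the cyclopentyl member. On the left-hand side it sits on C1, the atom bonded to S7; on the right-hand side it sits on C1 again, at one end of the double bond C1-C4.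

Lower means further towards the negative; at 1.0 kcal/mol or less apart, two reaction energies are too close to call; what is compared throughout is the electronic reaction energy at B3LYP-D3(BJ)/def2-SVP; either member's reaction energy is a difference between the reactant and the product, each at its lowest located minimum: right-hand side less left-hand side; reactants and products keep their gas-phase structures, and the solvent model is applied to these in a single-point calculation. For the reaction energy in the gas phase the calculation returns -16.5 kcal/mol for the 4-pyridyl member and -12.3 kcal/mol for the cyclopentyl member; the difference comes to 4.2 kcal/mol, and the lower value belongs to the 4-pyridyl member. In a conductor-like polarizable continuum model of acetonitrile, -15.1 kcal/mol is computed as the reaction energy of the 4-pyridyl member, -10.1 kcal/mol as that of the cyclopentyl member: a difference of 5.0 kcal/mol, and the 4-pyridyl member lies lower. The cyclopentyl member's reaction energy less the 4-pyridyl member's equals the energy of an exchange on paper, in which the cyclopentyl member's reaction runs forwards and the 4-pyridyl member's backwards. From the gas phase to the conductor-like model of acetonitrile, +1.4 kcal/mol is the shift of the 4-pyridyl member's reaction energy and +2.2 kcal/mol that of the cyclopentyl member's; the difference reads +4.2 kcal/mol in the gas phase and +5.0 kcal/mol in the conductor-like model of acetonitrile and so changes by 0.8 kcal/mol. From 147 reactions of this class 205 pairs were formed and counted: signs aside, the median is 2.8 kcal/mol for a reaction energy's shift and 0.5 kcal/mol for a difference's change, and 1.0 kcal/mol bounds the change in eight pairs out of ten; of 151 pairs with a lower member in the gas phase, that member is still the lower in the conductor-like model of acetonitrile in 136, the other one in none, and the call is too close in 15; this pair is part of that count. For a pair of the class that was not counted, the difference in the conductor-like model of acetonitrile can be put equal to the one in the gas phase, a rule that is off by 1.0 kcal/mol or less eight times out of ten; the lower member stays the lower in 136 of 151 pairs that can be ranked; for a single reaction energy the median shift is 2.8 kcal/mol, two times the difference's 0.5 kcal/mol or more; whether the continuum model is right in itself, these counts do not say. In this pair the difference changes by 0.8 kcal/mol, within the rule's 1.0 kcal/mol; in the gas phase as in the conductor-like model of acetonitrile, the lower reaction energy belongs to the 4-pyridyl member.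

How often such an estimate holds was counted on some computed cases of the class; for further cases it may hold less often.

The gas-phase reaction energies are better taken from ωB97M-V/def2-TZVP, which on the same geometries gives -7.4 kcal/mol for the 4-pyridyl member and -4.4 kcal/mol for the cyclopentyl member.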